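Which bonds change in the step `[n:4]1cc(cc2[nH]c(n(-c3ccccc3F)c12)=O)C.[CH3:9][Cl:2]>>[nH]1c(n(-c2ccccc2F)c2c1cc(c[n+:4]2[CH3:9])C)=O.[Cl-:2]`, what does its transition state look like, and how high is its barrier?

N4-C9 forms and C9-Cl2 breaks. In kind, the step is a substitution of halide by the ring nitrogen of a pyridine-type heteroarene. N4 is the nitrogen of the six-membered ring that carries the methyl group; in the reactant it bears no hydrogen and no formal charge, and in the product it is bonded to C9 and bears a formal positive charge. C9 is the carbon of the chloromethane, and Cl2 stands on the product side as chloride. One neighbour of N4 is a ring carbon bearing one hydrogen. The other is a fusion carbon shared with a five-membered ring. That five-membered ring holds a carbonyl group, and its nitrogen on the fusion carbon carries the fluorophenyl group.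

Three questions are open. How long are the two reacting bonds at the transition state? Which partner gives electrons there? What is the barrier?

The two outer pictures give the measure, with C9-Cl2 measuring 1.79 Å at the reactant end of the path and N4-C9 at 1.50 Å at the path's product end. The transition state has N4-C9 of length 1.89 Å and C9-Cl2 at 2.38 Å at the saddle point. Below, GFN2-xTB supplied the Wiberg bond orders and the charges. What are the bond orders of this pair in the same structure? The computation finds N4-C9 with a bond order of 0.44 at the saddle point and C9-Cl2 with a bond order of 0.47.

Now the flow of charge between the partners: the substrate has given up charge at the transition state, and the chloromethane has taken up charge at the saddle point.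

That leaves the height of the step. The neural network potential OrbMol v2 gave energies and geometries. For the barrier, gas-phase free energy (low modes after Grimme, 298 K, 1 atm) is meant, measured from the separated molecules, save where noted. For this step the calculation gives a barrier of 44.4 kcal/mol. The path began from a single starting conformer. The potential was fitted to ωB97M-V/def2-TZVPD.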